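Which bonds does the step `[N-:5]=[N+:3]=[O:9].CC(C)(C)O/[CH:4]=[CH:1]\C>>CC(C)(C)O[C@@H:4]1[N:5]=[N:3][O:9][C@@H:1]1C` change, what barrier does it carry, and what does that say for a next step of its class? Two bonds have to be made, O9-C1 and N5-C4, and none is broken outright as drawn. O9-N3 drops to a single bond, and C1-C4 drops to a single bond. As drawn, from left to right, this step is a 1,3-dipolar cycloaddition of nitrous oxide to an alkene. The nitrous oxide is drawn as a chain of three atoms, with N5 at one end, O9 at the other and N3 in the middle; N5 bears the negative formal charge and N3 the positive one. The alkene has its double bond between C4 and C1. C4 bears a tert-butoxy group through that group's oxygen, C1 bears a methyl group, and these two groups stand cis across the double bond as drawn. The product is an uncharged five-membered ring of C4, N5, N3, O9 and C1, with a double bond drawn between N5 and N3. C4 now bears N5, the tert-butoxy group and one hydrogen; C1 bears O9, the methyl group and one hydrogen. On geometries from B3LYP-D3(BJ)/def2-SVP throughout: electronic energies in the gas phase, with barriers from the separated molecules. +3.1 kcal/mol: by so much this step's barrier moves from B3LYP-D3(BJ)/def2-SVP, 24.3 kcal/mol, to B3LYP-D3(BJ)/def2-TZVP, 27.4 kcal/mol. The median move among 284 steps of its class computed alike is +3.4 kcal/mol; between +3.0 kcal/mol and +4.0 kcal/mol fall eight of ten moves: this step lies inside that span. For a next step of this class computed alike: add the class's median to the barrier at B3LYP-D3(BJ)/def2-SVP and allow for 0.6 kcal/mol: in eight of ten or more of these steps the sum lay that near the barrier at B3LYP-D3(BJ)/def2-TZVP. With nothing added this step's barriers at B3LYP-D3(BJ)/def2-SVP and at B3LYP-D3(BJ)/def2-TZVP lie 3.1 kcal/mol apart; the median puts the sum at 27.7 kcal/mol, a distance of 0.3 kcal/mol: within the allowance. This step is itself among the 284 steps counted.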